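`Br[c:5]1o[cH:6][cH:2][cH:9]1.N#C[C:4](C#N)=[CH2:8]`

Let us draw the ring of six atoms in which everything happens: C5, C9, C2 and C6 from the bromofuran `Br[c:5]1[cH:9][cH:2][cH:6]o1`, C4 and C8 from the dicyano alkene `[CH2:8]=[C:4](C#N)C#N`. C5 carries the bromine, C4 carries both cyano groups, and C8 is the methylene end. C5-C8 forms and C6-C4 forms. In the furan, C5-C9 drops to a single bond and C2-C6 drops to a single bond, while C9-C2 rises to a double bond; in the alkene, C8-C4 drops to a single bond. What we get is the oxygen-bridged bicycle `N#CC1(C#N)C[C@]2(Br)C=C[C@H]1O2`.

Now, how high is the barrier? And when we say "the barrier", which quantity do we mean, and from where do we count? We need a convention on the board: what follows is electronic energy at ωB97M-V/def2-TZVP on geometries from B3LYP-D3(BJ)/def2-SVP in the gas phase wherever nothing else is named, with each barrier counted from the separated molecules. In that convention the saddle point gives us a barrier of 13.1 kcal/mol in electronic energy above the separated molecules at ωB97M-V/def2-TZVP//B3LYP-D3(BJ)/def2-SVP in the gas phase.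

We walk through the kinds of energy one at a time. As the opening correction, going from electronic energy to electronic energy with zero-point energy at B3LYP-D3(BJ)/def2-SVP in the gas phase raises the barrier, counted from the separated molecules, by 1.1 kcal/mol. Next, going from electronic energy to enthalpy at B3LYP-D3(BJ)/def2-SVP in the gas phase moves the barrier, counted from the separated molecules, by 0.6 kcal/mol, which counts as about the same. Then comes the step to free energy, where going from electronic energy to free energy (harmonic, 1 atm) at B3LYP-D3(BJ)/def2-SVP in the gas phase raises the barrier, counted from the separated molecules, by 13.9 kcal/mol. With the soft vibrations handled differently, going from electronic energy to free energy (low modes after Grimme, 1 atm) at B3LYP-D3(BJ)/def2-SVP in the gas phase raises the barrier, counted from the separated molecules, by 14.4 kcal/mol. The standard state of a free energy for dissolved species is a fixed reference concentration of each species, in place of the reference pressure used for a gas. With that reference we arrive at a barrier of 25.7 kcal/mol in free energy (low modes after Grimme, 1 M) above the separated molecules at ωB97M-V/def2-TZVP//B3LYP-D3(BJ)/def2-SVP in the gas phase.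

What about the starting point of the count? The two partners can meet in a complex on their way to the saddle point, and that complex is a zero of its own. Counting from it, we write down a barrier of 19.6 kcal/mol in electronic energy above the complex of the two partners at ωB97M-V/def2-TZVP//B3LYP-D3(BJ)/def2-SVP in the gas phase. On the level of the geometries, counted from the complex of the two partners the barrier in electronic energy at B3LYP-D3(BJ)/def2-SVP in the gas phase is 8.2 kcal/mol higher than counted from the separated molecules. The depth of the complex is no sharp number here: in a double-zeta basis close partners borrow each other's basis functions, and that lowers both the complex and the transition state by a few kcal/mol against the separated molecules.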